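`CO[C:3]([CH:2]=[CH2:4])=[CH2:8].O=C[C:7](Br)=[CH2:9]`

Two bonds have to be made in this step, and both join carbon to carbon: C4-C9 forms between two methylene ends, and C8-C7 forms between a methylene end and the carbon that carries the bromine and the formyl group. No bond has to be broken outright; what remains are changes of order. C4-C2, C3-C8 and C9-C7 each drop to a single bond, and in the same step C2-C3 rises to a double bond. The whole change is written `CO[C:3]([CH:2]=[CH2:4])=[CH2:8].O=C[C:7](Br)=[CH2:9]>>CO[C:3]1=[CH:2][CH2:4][CH2:9][C@@:7](Br)(C=O)[CH2:8]1`.

The four carbons C8, C3, C2 and C4 belong to the diene `CO[C:3]([CH:2]=[CH2:4])=[CH2:8]`. Its two double bonds end in the methylene carbons C8 and C4. The inner carbon C3, next to C8, carries a methoxy group through its oxygen, and the other inner carbon, C2, carries one hydrogen. The partner is the alkene `O=C[C:7](Br)=[CH2:9]`. Of its two alkene carbons, C9 carries two hydrogens, while C7 carries a bromine atom and a formyl group and has no hydrogen. At the transition state the reacting atoms form a ring of six atoms, in an arrangement that is exo, with the diene s-cis.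

The product is the cyclohexene `CO[C:3]1=[CH:2][CH2:4][CH2:9][C@@:7](Br)(C=O)[CH2:8]1`. Its ring runs through C3, C2, C4, C9, C7 and C8 and back to C3, and its one ring double bond lies between C3 and C2. The methoxy group stays on C3 and so ends up on that double bond. C4 and C9 are now neighbouring ring methylenes. C8 is a ring methylene with C3 on one side and C7 on the other. C7 has become a quaternary stereocentre, with four single bonds: to C8, to C9, to the bromine and to the formyl carbon. The carbon-bromine bond and the formyl group are carried through unchanged, both on C7, with the one ring carbon C8 between that centre and the methoxy-bearing C3.

For this reaction's class there is a card, counted over 39 reactions that we computed ourselves; as drawn, each is a Diels-Alder reaction, and each has a path that joins its two ends; all of them are computed here along the path that puts the dienophile's carbonyl, cyano or nitro group exo (away from the diene's inner carbons) and places the carbon that bears it 1,3 to the diene's substituted carbon on the new ring, and pair a 2-substituted open-chain diene with a 1,1-disubstituted alkene. At ωB97M-V/def2-TZVP//B3LYP-D3(BJ)/def2-SVP in the gas phase, all energies are electronic; a barrier counts from the separated molecules. From 15.8 kcal/mol to 18.5 kcal/mol run the middle eight tenths of the card's barriers; the median of all is 17.6 kcal/mol. How far such an estimate carries, the members show: left out in turn and given the median of the others, they are missed by 1.0 kcal/mol on the mean; for 90% of them the estimate lies within two kcal/mol. Left out in its turn, this reaction is given 17.6 kcal/mol. The calculation gives a barrier of 18.0 kcal/mol. Among the card's barriers this one lies inside the span that holds eight of ten. At 0.4 kcal/mol too low, the estimate's miss is smaller than the card's mean error of 1.0 kcal/mol. At the saddle point, for C4-C9 eight of ten of the card's reactions have 1.99 Å to 2.11 Å, the card estimates 2.05 Å, and the calculation gives 1.97 Å; for C8-C7 eight of ten of the card's reactions have 2.45 Å to 2.64 Å, the card estimates 2.53 Å, and the calculation gives 2.66 Å. As judged by how far its bonds have changed, the saddle point is early.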